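`COC(=O)C[N-:6]/[N+:3](C)=[N:8]/C.C[CH:9]=[CH2:1]`

The ring of atoms in which the bonds change has five members, N6, N3, N8, C1 and C9, and the step as drawn is `COC(=O)C[N-:6]/[N+:3](C)=[N:8]/C.C[CH:9]=[CH2:1]>>COC(=O)C[N:6]1[N:3](C)[N:8](C)[CH2:1][C@@H:9]1C`. The step drawn here, read from left to right, is a 1,3-dipolar cycloaddition of an azimine to an alkene. The left side holds two molecules. The first, `C/[N:8]=[N+:3](\C)[N-:6]CC(=O)OC`, is an open chain of three nitrogens, N6, N3 and N8, with a negative formal charge on N6, a positive formal charge on N3, and a double bond drawn between N3 and N8. N6 carries a methylene group that leads on to a methyl ester, and N3 and N8 each carry a methyl group. The second molecule, `[CH2:1]=[CH:9]C`, is propene, with its double bond between C1 and C9: C1 is the bare methylene end, and C9 bears the methyl group. The right side holds one molecule, `COC(=O)C[N:6]1[C@@H:9](C)[CH2:1][N:8](C)[N:3]1C`, a saturated ring of three nitrogens and two carbons with no formal charge on any atom. Two bonds are new there: N8-C1, from one end of the nitrogen chain to the methylene end of the alkene, and N6-C9, from the other end of the chain to the carbon with the methyl group. N3-N8 drops to a single bond, and C1-C9 drops to a single bond. C9 is a stereocentre in the product, drawn as one configuration. The class is one in which two molecules become one; both reaction energies are taken between the separate, relaxed molecules of the two sides, the reactant side's energy being taken off the product side's; energies, geometries and harmonic frequencies alike come from B3LYP-D3(BJ)/def2-SVP, gas phase; 298.15 K, every species an ideal gas at 1 atm. This step's reaction energy: -32.5 kcal/mol in electronic energy, -14.6 kcal/mol in free energy; the correction is +17.9 kcal/mol. +14.5 kcal/mol is the entropy term by itself: two freely moving molecules have become one, which trades translation and rotation for vibration; zero-point energy and thermal enthalpy make up the other +3.4 kcal/mol of the correction. Over all 22,021 computed steps in which two molecules become one, whatever their class, none larger than 28 non-hydrogen atoms, the middle one of the corrections is +18.1 kcal/mol; four in five stay between +16.1 kcal/mol and +19.7 kcal/mol; for a step whose class is not counted, that gives: electronic reaction energy plus 18.1 kcal/mol, margin 2.0 kcal/mol. That margin comes from the classes counted, most of them cycloadditions, and does not hold for every class: many steps that join two molecules add only about 15 kcal/mol. Among 232 counted steps of this class the median correction is +19.0 kcal/mol; +17.4 kcal/mol to +19.8 kcal/mol holds four in five; the step told here stands inside that range. The class's rule gives a further step's reaction energy in free energy as its electronic reaction energy plus 19.0 kcal/mol, give or take 1.6 kcal/mol (how far that range reaches from its median); both margins are on the correction between the two kinds of energy, neither on the level's own error. This step by the coarser rule: -14.4 kcal/mol, against -14.6 kcal/mol from the calculation, a gap of 0.2 kcal/mol, inside that rule's margin of 2.0 kcal/mol. The class's rule yields -32.5 kcal/mol plus 19.0 kcal/mol, that is -13.5 kcal/mol, and leaves 1.1 kcal/mol to the computed -14.6 kcal/mol: inside the class's margin of 1.6 kcal/mol; the nearer estimate is the coarser one.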